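The reaction is drawn for the trifluoromethyl member as `CC(C)O[C:1](=[O:7])[CH:4]=[C:2]=[O:5].FC(F)(F)[C:9]#[CH:10]>>CC(C)O[c:1]1[o:7][cH:10][c:9](C(F)(F)F)[c:2](=[O:5])[cH:4]1`. In `CC(C)O[C:1](=[O:7])[CH:4]=[C:2]=[O:5]`, C1 carries the isopropoxy group and O7, C4 joins C1 to C2, and C2 carries O5. The partner is a terminal alkyne, in which C10 bears hydrogen and C9 bears the group that varies: trifluoromethyl in `[CH:10]#[C:9]C(F)(F)F`, methyl in `[CH:10]#[C:9]C`. That group stands directly on an atom that gains a bond. C2-C9 forms, O7-C10 forms, and the ring of `CC(C)Oc1cc(=O)c(C(F)(F)F)co1` closes.

The forecaster reasoned that C2 would be the electrophilic end of the four-atom unit and O7 its nucleophilic end. It reasoned that the alkyne should offer a nucleophilic carbon to C2 and an electrophilic carbon to O7. In the forecaster's view methyl would push electron density toward C10, and that would make the joining drawn here a poor pairing for the methyl member. The forecaster reasoned that positive charge would then develop at C10, where the methyl group could not stabilize it. It expected the trifluoromethyl group to make C10 the site that accepts the oxygen lone pair, and it expected that group to stabilize any negative charge building at C9. The forecaster expected the trifluoromethyl member to have the lower barrier, and it guessed a figure for the gap.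

Energies are given in electronic energy at ωB97M-V/def2-TZVP//B3LYP-D3(BJ)/def2-SVP in the gas phase, unless something else is named, and a barrier is counted from the separated molecules. The blind forecast that the trifluoromethyl member would have the lower barrier holds: the barrier in electronic energy above the separated molecules at ωB97M-V/def2-TZVP//B3LYP-D3(BJ)/def2-SVP in the gas phase for the trifluoromethyl member, 24.6 kcal/mol, is lower than that for the methyl member, 27.4 kcal/mol. Put as a single difference, the barrier in electronic energy above the separated molecules at ωB97M-V/def2-TZVP//B3LYP-D3(BJ)/def2-SVP in the gas phase of the trifluoromethyl member lies 2.8 kcal/mol below that of the methyl member. On the size of that gap, the blind forecast of 3.0 kcal/mol for the gap by which the trifluoromethyl member would lie below the other, both barriers taken in electronic energy above the separated molecules at ωB97M-V/def2-TZVP//B3LYP-D3(BJ)/def2-SVP in the gas phase, came out 0.2 kcal/mol too large, which counts as a hit.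

Now the two transition states, beginning with the atom that bears the group. The new bond at C9 is C2-C9. C2-C9 at the transition state of the trifluoromethyl member, 2.20 Å, is longer than that bond at the transition state of the methyl member, 2.13 Å. Its neighbour C10 takes the other new bond, O7-C10. O7-C10 at the transition state of the trifluoromethyl member, 2.06 Å, is shorter than that bond at the transition state of the methyl member, 2.20 Å.

The bond orders are of Wiberg's kind, in the IAO basis and the charges are IAO charges, at B3LYP-D3(BJ)/def2-SVP. On the two alkyne carbons, the charge on C9 at the transition state of the methyl member, -0.08 e, is more positive than that at the transition state of the trifluoromethyl member, -0.19 e, and the charge on C10 at the transition state of the methyl member, -0.06 e, is more negative than that at the transition state of the trifluoromethyl member, 0.00 e. At the ketene carbon of the other partner, the charge on C2 at the transition state of the trifluoromethyl member, 0.44 e, is more positive than that at the transition state of the methyl member, 0.41 e. As for the position along the path, the transition state is early in both members. For the balance of the two new bonds, at the transition state of the trifluoromethyl member, C2-C9 and O7-C10 are about equally far along.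

There remains the end of the step, the finished ring. Here the reaction energy in electronic energy between the separate, relaxed molecules of the two sides at ωB97M-V/def2-TZVP//B3LYP-D3(BJ)/def2-SVP in the gas phase for the methyl member, -42.3 kcal/mol, is higher than that for the trifluoromethyl member, -47.8 kcal/mol.

Does the distance of either new bond at the transition state go along with the barrier in this pair?

In this pair the lower barrier in electronic energy above the separated molecules at ωB97M-V/def2-TZVP//B3LYP-D3(BJ)/def2-SVP in the gas phase goes with the shorter O7-C10 distance at the transition state.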